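`CC(=O)Oc1cc[c:9](-[c:1]2[n:7][o:2][c:6](=O)[o:5]2)o1`

Before any energy, what do the structures themselves say? C9 is the furan carbon that carries the second ring, and it is bonded to C1 of that ring. The furan also bears an acetoxy group. Beside C1 stand N7 and O5; N7 is bonded to O2, O5 is bonded to C6, and C6 is bonded to O2 and to a carbonyl oxygen.

The step as drawn is `CC(=O)Oc1cc[c:9](-[c:1]2[n:7][o:2][c:6](=O)[o:5]2)o1>>CC(=O)Oc1cc[c:9]([N:7]=[C:1]=[O:5])o1.O=[C:6]=[O:2]`.

The step drawn here, read from left to right, is a loss of carbon dioxide from a dioxazolone to an isocyanate (the Lossen type).

Which bonds must change? C9-C1, N7-O2 and C6-O5 break, and C9-N7 forms. C1-O5 rises to a double bond, and O2-C6 rises to a double bond.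

What should that cost? The forecaster reasoned that the furan would migrate well from C1 to N7. It reasoned that this electron-rich group should ease the electron deficiency developing at N7. Breaking the nitrogen-oxygen bond and distorting the ring should be the main costs. The forecaster judged that the barrier would be typical of concerted fragmentations. Carbon dioxide and the isocyanate unit should be the main gains. The forecaster concluded that these gains would make the step run downhill in electronic energy.

A sceptic first wants the terms of the count fixed. Here the level is ωB97M-V/def2-TZVP//B3LYP-D3(BJ)/def2-SVP in the gas phase, energies are told in electronic energy and a barrier is measured from the reactant at its lowest located minimum, save where something else is named.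

The calculation places the saddle point at a 43.1 kcal/mol barrier at ωB97M-V/def2-TZVP//B3LYP-D3(BJ)/def2-SVP in the gas phase, in electronic energy, above the reactant at its lowest located minimum.

The blind forecast of 28.0 kcal/mol for the barrier in electronic energy above the reactant at its lowest located minimum at ωB97M-V/def2-TZVP//B3LYP-D3(BJ)/def2-SVP in the gas phase came out 15.1 kcal/mol too low.

But from where should the count begin? The other starting point on offer yields a 42.3 kcal/mol barrier at ωB97M-V/def2-TZVP//B3LYP-D3(BJ)/def2-SVP in the gas phase, in electronic energy, above the minimum at the reactant end of the path.

Does the answer depend on the method? On the geometries optimised at B3LYP-D3(BJ)/def2-SVP, the saddle point's and those of the minima on both sides, the barrier in electronic energy above the reactant at its lowest located minimum in the gas phase comes to 39.3 kcal/mol at B3LYP-D3(BJ)/def2-SVP, 46.1 kcal/mol at PBE0-D3(BJ)/def2-SVP, 43.6 kcal/mol at PBE0-D3(BJ)/def2-TZVP and 43.1 kcal/mol at ωB97M-V/def2-TZVP.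

How far does the second functional move the number on each basis set? With B3LYP-D3(BJ)/def2-SVP as the reference, PBE0-D3(BJ)/def2-SVP//B3LYP-D3(BJ)/def2-SVP gives a barrier, counted from the reactant at its lowest located minimum, that is 6.8 kcal/mol higher, in electronic energy in the gas phase. With B3LYP-D3(BJ)/def2-SVP as the reference, PBE0-D3(BJ)/def2-TZVP//B3LYP-D3(BJ)/def2-SVP gives a barrier, counted from the reactant at its lowest located minimum, that is 4.3 kcal/mol higher, in electronic energy in the gas phase.

What does a surrounding solvent do to the climb? At B3LYP-D3(BJ)/def2-SVP, in electronic energy, a conductor-like polarizable continuum model of acetonitrile in place of the gas phase moves the barrier, counted from the reactant at its lowest located minimum, by 0.9 kcal/mol: the two values count as about the same. At B3LYP-D3(BJ)/def2-SVP, in electronic energy, the SMD (solvation model based on density) continuum model of acetonitrile in place of the gas phase lowers the barrier, counted from the reactant at its lowest located minimum, by 1.2 kcal/mol. At B3LYP-D3(BJ)/def2-SVP, in electronic energy, a conductor-like polarizable continuum model of toluene in place of the gas phase moves the barrier, counted from the reactant at its lowest located minimum, by 0.4 kcal/mol: the two values count as about the same. At B3LYP-D3(BJ)/def2-SVP, in electronic energy, the SMD (solvation model based on density) continuum model of toluene in place of the gas phase moves the barrier, counted from the reactant at its lowest located minimum, by 0.7 kcal/mol: the two values count as about the same.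

Where, finally, does the step lead? The path ends with a reaction energy of -42.0 kcal/mol at ωB97M-V/def2-TZVP//B3LYP-D3(BJ)/def2-SVP in the gas phase, in electronic energy, between the minima at the two ends of the path.

Beside it stands a reaction energy of -46.2 kcal/mol at B3LYP-D3(BJ)/def2-SVP in the gas phase, in electronic energy, between the minima at the two ends of the path.

Last comes a reaction energy of -39.1 kcal/mol at ωB97M-V/def2-TZVP//B3LYP-D3(BJ)/def2-SVP in the gas phase, in electronic energy, between the separate, relaxed molecules of the two sides.

The blind forecast of -48.0 kcal/mol for the reaction energy in electronic energy between the separate, relaxed molecules of the two sides at ωB97M-V/def2-TZVP//B3LYP-D3(BJ)/def2-SVP in the gas phase came out 8.9 kcal/mol too low.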